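Furan, `c1ccoc1`, adds here across the alkene of an unsaturated aldehyde, and two partners are compared: `O=C/[CH:5]=[CH:6]/C(F)(F)F` and `O=C/[CH:5]=[CH:6]/c1ccco1`. Both carry the aldehyde on C5. The scheme for the trifluoromethyl member is `o1[cH:3][cH:1][cH:2][cH:4]1.O=C/[CH:5]=[CH:6]/C(F)(F)F>>O=C[C@@H:5]1[C@@H:3]2O[C@@H:4]([CH:2]=[CH:1]2)[C@H:6]1C(F)(F)F`. C3-C5 and C4-C6 form, C1-C2 rises to a double bond, and C3-C1, C2-C4 and C5-C6 each drop to a single bond. The one change is the group on C6, an atom that gains a bond: a trifluoromethyl group in one member, a 2-furyl group in the other.

From the structures one would expect the trifluoromethyl group to pull on the alkene and to make C5 and C6 more open to attack by furan. The forecaster reasoned that nothing conjugative would be lost at C6 in that member. It reasoned that the 2-furyl group would push electron density toward C6 and weaken the acceptor character of the alkene. The forecaster argued that the conjugation of this ring with the alkene would be partly broken when C6 rehybridised. The forecaster concluded that the trifluoromethyl member should reach its transition state at the lower energy by a clear margin.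

The level is ωB97M-V/def2-TZVP//B3LYP-D3(BJ)/def2-SVP in the gas phase and the energies are given in electronic energy, unless something else is named; a barrier is counted from the separated molecules. The blind forecast that the trifluoromethyl member would have the lower barrier holds: the barrier in electronic energy above the separated molecules at ωB97M-V/def2-TZVP//B3LYP-D3(BJ)/def2-SVP in the gas phase for the trifluoromethyl member, 14.5 kcal/mol, is lower than that for the 2-furyl member, 21.5 kcal/mol. On the size of the gap, the blind forecast of 3.5 kcal/mol for the gap by which the trifluoromethyl member would lie below the other, both barriers taken in electronic energy above the separated molecules at ωB97M-V/def2-TZVP//B3LYP-D3(BJ)/def2-SVP in the gas phase, came out 3.5 kcal/mol too small. In the calculation, the barrier in electronic energy above the separated molecules at ωB97M-V/def2-TZVP//B3LYP-D3(BJ)/def2-SVP in the gas phase of the 2-furyl member lies 7.0 kcal/mol above that of the trifluoromethyl member.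

What do the two transition states look like? By bond order is meant the Wiberg bond order in the IAO basis, by charge the IAO charge, at B3LYP-D3(BJ)/def2-SVP. The varied group sits on C6, and the bond to ask about next is C4-C6. The two members are about the same in the share of its change in bond order that C4-C6 has made, the charge on C3, the charge on C4 and the charge on C5, all at the transition state. Within each member the two new bonds can be set against one another: C4-C6 is further along than C3-C5 at the transition state of the trifluoromethyl member, and C4-C6 is further along than C3-C5 at the transition state of the 2-furyl member. The other new bond, C3-C5, closes at the carbon that bears the aldehyde. The share of its change in bond order that C3-C5 has made at the transition state of the trifluoromethyl member, 31%, is smaller than that at the transition state of the 2-furyl member, 41%. Back on C6, the atom that carries the varied group, the charge on C6 at the transition state of the 2-furyl member, -0.14 e, is more positive than that at the transition state of the trifluoromethyl member, -0.17 e. The transition state is central in both members.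

Where does each step end? The products are the oxygen-bridged rings `O=C[C@H]1[C@H](C(F)(F)F)[C@@H]2C=C[C@H]1O2` and `O=C[C@H]1[C@H](c2ccco2)[C@@H]2C=C[C@H]1O2`. The reaction energy in electronic energy between the separate, relaxed molecules of the two sides at ωB97M-V/def2-TZVP//B3LYP-D3(BJ)/def2-SVP in the gas phase for the trifluoromethyl member, -15.3 kcal/mol, is lower than that for the 2-furyl member, -6.7 kcal/mol. For a second look at the two barriers, the barrier in electronic energy above the separated molecules at B3LYP-D3(BJ)/def2-SVP in the gas phase for the trifluoromethyl member, 10.1 kcal/mol, is lower than that for the 2-furyl member, 20.7 kcal/mol.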